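What does it take to get from the ring on the left to the open chain on the right of `COC[C@@H:3]1[CH:5]=[CH:2][C:8]1=O>>COC/[CH:3]=[CH:5]\[CH:2]=[C:8]=O`?

Let us begin with the left-hand side. The reactant is a four-membered ring. Going round it, we meet C3, C5, C2 and C8. C8 carries the carbonyl oxygen, C5 and C2 share the ring double bond, and C3 carries a hydrogen and the methoxymethyl group. The substituent therefore stands directly on C3, one end of the bond that has to go, and the oxygen stands on C8, the other end.

Now compare the right-hand side. C3 and C8 are no longer joined, so C8-C3 breaks, and it is the one bond that does. The rest is a shift along the chain: C5-C3 rises to a double bond, C2-C5 drops to a single bond, and C8-C2 rises to a double bond. C8 keeps its oxygen and ends up as the ketene carbon.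

As drawn, from left to right, this step is an electrocyclic ring opening of a cyclobutenone to a vinylketene.

That leaves several open questions. How stretched is C8-C3 at the transition state? How far have the three bonds along the chain moved by then? Where does the transition state lie between the two ends? Does charge shift between C3 and C8 as they part?

Take the breaking bond. The charges are IAO charges and the bond orders are of Wiberg's kind, in the IAO basis, at B3LYP-D3(BJ)/def2-SVP. The reactant has C8-C3 measuring 1.57 Å at the reactant end of the path, and the optimised saddle point has C8-C3 measuring 2.12 Å at the transition state. That same structure has C8-C3 with a bond order of 0.42. C8-C3 stands at 58% of its change in bond order.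

Along the chain, the saddle point shows C8-C2 with a bond order of 1.33, C5-C3 with a bond order of 1.33 and C2-C5 with a bond order of 1.44. As for its place between the two ends, this is a central transition state. The path has a single stage.

Turning to the two atoms that separate, the calculation has C8 with a charge of 0.38 e at the reactant end of the path and C8 with a charge of 0.39 e at the transition state. At the other end of the bond, it has C3 with a charge of -0.18 e at the reactant end of the path and C3 with a charge of -0.24 e at the transition state.

Now for your question of what it costs. The setting, unless another is named: electronic energy, ωB97M-V/def2-TZVP//B3LYP-D3(BJ)/def2-SVP, the gas phase, with a barrier measured from the minimum at the reactant end of the path. The step has to pass a 27.1 kcal/mol barrier at ωB97M-V/def2-TZVP//B3LYP-D3(BJ)/def2-SVP in the gas phase, in electronic energy, above the minimum at the reactant end of the path. And where does it end? The open chain lies at a reaction energy of -2.8 kcal/mol at ωB97M-V/def2-TZVP//B3LYP-D3(BJ)/def2-SVP in the gas phase, in electronic energy, between the minima at the two ends of the path.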